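In `C[CH:2](C)[C:5](N)(O)[CH:6]=O>>C[C:2](C)=[C:5](N)O.O=[CH2:6]`, C2 bears two methyl groups and H2, its neighbour C5 bears an amino group and a hydroxyl group, and C6, the next carbon along the chain, is the carbon of an aldehyde group. The steps of one class all share one pattern of changing bonds between the same elements; in this step a carbon-hydrogen bond forms, a carbon-carbon bond breaks, a carbon-hydrogen bond breaks and a carbon-carbon single bond becomes a double bond; the members are steps that start from one molecule, taken from two public data sets and computed anew. The sorting looks at the changing bonds and at which of them share an atom, at nothing beyond in the molecule; the members hold up to 10 non-hydrogen atoms. The reactant is a single open-chain molecule with five carbons. C5 carries no hydrogen: its four bonds run to C2, to C6, to the nitrogen of the amino group and to the oxygen of the hydroxyl group. H2 is the only hydrogen on C2, and C6 has one hydrogen of its own beside its doubly bonded oxygen. The atoms H2, C2, C5 and C6 lie in a row along three bonds, and at the saddle point these reacting atoms form a ring of four atoms. C2-H2 breaks and C6-H2 forms. C5-C6 breaks, which separates the aldehyde carbon and its oxygen from the rest of the chain, and one molecule gives two. C5-C2 rises to a double bond. The new products are formaldehyde, whose carbon C6 now bears two hydrogens, and an alkene with the amino and hydroxyl groups on C5 at one end of the double bond and the two methyl groups on C2 at the other. The two barriers are taken from the minimum at the reactant end of the path; one level serves throughout, B3LYP-D3(BJ)/def2-SVP, for geometries and harmonic frequencies too; free energies are for an ideal gas at 1 atm, 298.15 K; in this class one molecule passes through the saddle point. A Gibbs free energy of activation adds to the electronic barrier the changes in zero-point energy, thermal enthalpy and, times minus the temperature, entropy. -2.1 kcal/mol: that is the correction of this step, whose barrier is 59.4 kcal/mol in electronic energy and 57.3 kcal/mol in free energy. Four in five of 270 counted steps of the class show a correction from -6.1 kcal/mol to -2.0 kcal/mol, median -3.1 kcal/mol; this step's correction lies inside that range. Taking 3.1 kcal/mol off the electronic barrier of each of these steps gave the one in free energy to within 3.0 kcal/mol in at least four cases in five: the margin to keep. Applied here the rule yields 56.3 kcal/mol, the calculation 57.3 kcal/mol; that leaves 1.0 kcal/mol, which is inside the margin.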